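`C[c:1]1[n:12][cH:13][cH:4][o:2]1>>C[C:1]([N:12]=[C:13]=[CH2:4])=[O:2]` is the first reaction and `C[C:6](C)([O:7]N)[C:5](C)(N)[CH3:3]>>C[C:6](C)([CH3:3])[C@:5](C)(N)[O:7]N` is the second reaction. How near to each other do the barriers of the oxazole ring opening with its hydrogen shift and of the methyl-for-aminooxy swap on two neighbouring carbons lie, in electronic energy at one end of the series and in free energy at the other?

First reaction, reactant side. `C[c:1]1[n:12][cH:13][cH:4][o:2]1` is a methyl oxazole: a ring of five atoms, running O2, C1, N12, C13, C4 and back to O2. C1 lies between the oxygen and the nitrogen and bears the methyl group. C13 is the ring carbon next to N12 and bears H13. C4 is the ring carbon next to O2 and bears a hydrogen of its own, which stays where it is. Bonds to hydrogen, counted off the drawing: three in the methyl group, one on C13, one on C4, five altogether.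

What changes in the oxazole. C13-H13 breaks and C4-H13 forms, which moves H13 from one ring carbon to its neighbour. C4-O2 breaks, and the ring is open. One bond forms, two break. At the saddle point the reacting atoms form a ring of six: C1, O2, C4, H13, C13 and N12. The product is `C[C:1]([N:12]=[C:13]=[CH2:4])=[O:2]`. C4 now carries two hydrogens and is the end of a chain. Double bonds are drawn from C4 to C13 and from C13 to N12, and C13 has no hydrogen left. N12 is singly bonded to C1, and C1 holds the methyl group and O2, drawn with a double bond to carbon. New at the end: an acetyl group on nitrogen, and a cumulated carbon-carbon-nitrogen unit with a methylene end. Gone: the ring.

Second reaction, reactant side. `C[C:6](C)([O:7]N)[C:5](C)(N)[CH3:3]` is an open chain with single bonds throughout. Its core is two neighbouring carbons, C5 and C6, each bonded to four heavy atoms. C6 bears two methyl groups and O7. O7 bears an amino group; the two are the aminooxy group. C5 bears an amino group, one methyl group without a label, and the methyl group C3. Bonds to hydrogen: twelve in the four methyl groups and two on each nitrogen, sixteen altogether.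

What changes in the chain. C5-C3 breaks and C6-C3 forms: the methyl group crosses from C5 to C6. C6-O7 breaks and C5-O7 forms: the aminooxy group crosses the opposite way. Two bonds form, two break. The reacting atoms C5, C6, C3 and O7 form a ring of four at the saddle point. The product is `C[C:6](C)([CH3:3])[C@:5](C)(N)[O:7]N`. C6 has three methyl groups and is the centre of a tert-butyl group attached to C5. C5 bears a methyl group, the amino group, the aminooxy group and the tert-butyl group, four different groups, and is drawn with a stereo mark. New at the end: a carbon bonded to both a nitrogen and an oxygen. Every hydrogen keeps the atom it started on.

Alike, read off the drawings: each is an isomerisation, the same atoms on both sides of the arrow, and each molecule contains carbon, hydrogen, nitrogen and oxygen. Not alike: one reactant is a ring with multiple bonds, the other an open chain of single bonds. One ends with groups that were absent at the start, the other keeps its groups and exchanges their places. The moving atom is a hydrogen in one, and a methyl carbon plus an oxygen in the other. The rings at the saddle points count six atoms and four. Between the hydrogen shift and the methyl-for-aminooxy swap, in the first reaction a hydrogen is among the atoms whose bonds form or break, in the second reaction none is; both start from one molecule and end as one.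

All barriers here stand at ωB97M-V/def2-TZVP on geometries from B3LYP-D3(BJ)/def2-SVP in the gas phase; each barrier is counted from the minimum at the reactant end of the path. Zero-point and thermal terms come from a frequency calculation at B3LYP-D3(BJ)/def2-SVP, at 298.15 K. The first reaction's barrier in kcal/mol: electronic energy 85.6; with zero-point energy 80.0; enthalpy 80.7; free energy (harmonic, 1 atm) 79.2; free energy (low modes after Grimme, 1 M) 79.3. For the second reaction, in kcal/mol: 84.8 in electronic energy, 80.6 with zero-point energy, 81.2 as an enthalpy, 79.8 as a free energy (harmonic, 1 atm), 79.8 as a free energy (low modes after Grimme, 1 M). A move of the standard state from 1 atm to 1 M changes neither free-energy barrier: one species goes in and one saddle point comes out in each reaction. What is left of the last step once the standard state is set aside, +0.1 in the first reaction and 0.0 kcal/mol in the second, is the low modes' treatment after Grimme.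

For the oxazole opening and the methyl-for-aminooxy swap, the two barriers lie within 1.0 kcal/mol of each other at both ends of the series, in electronic energy and in free energy (low modes after Grimme, 1 M). Among shifts of a hydrogen from one carbon to another, which is what H13 does between C13 and C4, -5.6 kcal/mol is the first reaction's zero-point step; the 830 reactions from one molecule, where a hydrogen goes from carbon to carbon, have a median of -3.7, with the first tenth at -5.2 and the last at -2.7 kcal/mol: it lies below the first. On the side of the four-atom exchange at C5, C6, C3 and O7, the second reaction's zero-point step, -4.2 kcal/mol, lies below the first tenth of the 2,894 reactions from one molecule with no hydrogen among the atoms whose bonds form or break, whose changing bonds close a ring of four: median -1.9, first and last tenth -3.3 and -0.8 kcal/mol. Setting the hydrogen shift beside the methyl-for-aminooxy swap, adding zero-point energy moves the first reaction's barrier by -5.6 and the second reaction's by -4.2 kcal/mol: the first reaction's step is the lower by 1.4 kcal/mol. Back to the bonds to hydrogen counted above: the first reaction has five modes above 2,500 cm-1 in the reactant and four at the saddle point; the second has sixteen and sixteen; in both the first count equals the number of bonds to hydrogen atoms. C13-H13 breaks in the oxazole opening, and the modes above 2,500 cm-1 move the first reaction's barrier by -4.7 and the second's by -0.8 kcal/mol: the first reaction's part is the lower by 3.9 kcal/mol; all other modes together move the first's by -0.9 and the second's by -3.4 kcal/mol. For a hydrogen shift placed beside a shift of heavy atoms alone, the zero-point step is the lower where a hydrogen is among the atoms whose bonds form or break, as in 79 of 100 pairs of this kind. The modes above 2,500 cm-1 are the stretches of the bonds to hydrogen; in the first reaction the hydrogen whose bond breaks has no such stretch at the saddle point, and that stretch's zero-point energy comes off the barrier.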